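What does this step cost, and how far have its bonds moved by the top of the climb? The step as drawn: `Fc1c(F)c(F)c(C[N+:1]([B-:7](F)(F)[CH2:6][CH:4]=[CH2:9])=[CH2:8])c(F)c1F>>Fc1c(F)c(F)c(C[N:1]([B:7](F)F)[CH2:8][CH2:9][CH:4]=[CH2:6])c(F)c1F`

The step drawn here, read from left to right, is a transfer of the allyl group from boron to the imine carbon within the adduct of an allylborane with an imine, over a ring of six, giving an aminoborane.

Reading the left side: N1 carries a formal positive charge and B7 a formal negative one. N1 is double-bonded to C8 and also holds B7 and the pentafluorobenzyl group. B7 holds two fluorines and C6. C6 is bonded to C4, and C4 is double-bonded to the terminal carbon C9. On the right, both formal charges are gone.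

C9-C8 forms and C6-B7 breaks. Around them, C4-C6 rises to a double bond, C9-C4 drops to a single bond, and N1-C8 drops to a single bond. The reacting atoms C8, N1, B7, C6, C4 and C9 form a ring of six, and the saddle point has the shape of a chair.

Open questions for the saddle point: how long are the two reacting bonds, how far has each come, and does the path run through one stage or more?

The bond to boron starts out with a C6-B7 distance of 1.64 Å at the reactant end of the path, and the new bond ends up with a C9-C8 distance of 1.54 Å at the product end of the path. The optimised saddle point has C9-C8 at 2.11 Å and C6-B7 at 1.80 Å at the transition state.

A convention for these notes: by bond order is meant the Wiberg bond order in the IAO basis, by charge the IAO charge, at B3LYP-D3(BJ)/def2-SVP. On the way to the product, C9-C8 has covered 41% of the way to its product bond order at the transition state, and C6-B7 has covered 28% of the way to its product bond order. On average the two forming and breaking bonds stand at 34% of their change in bond order, with a synchronicity of 0.82 at the transition state. The saddle point is early, and along the path the bonds change in one stage.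

What about the bonds around the ring? The same structure has C4-C6 with a bond order of 1.29 at the transition state, C9-C4 with a bond order of 1.49 and N1-C8 with a bond order of 1.42. For the nitrogen-boron link, drawn single on both sides, the calculation has B7-N1 with a bond order of 0.84.

Does charge shift at the two ends of the new bond? The imine carbon has C8 with a charge of -0.04 e at the reactant end of the path, against C8 with a charge of -0.09 e at the transition state. Its partner has C9 with a charge of -0.33 e at the reactant end of the path, against C9 with a charge of -0.31 e at the transition state.

Now the cost. Convention for the energies: unless something else is named, barriers are counted from the minimum at the reactant end of the path and given in electronic energy, in the gas phase, at PBE0-D3(BJ)/def2-SVP//B3LYP-D3(BJ)/def2-SVP. The calculation gives this step a barrier of 2.7 kcal/mol above the minimum at the reactant end of the path, in electronic energy at PBE0-D3(BJ)/def2-SVP//B3LYP-D3(BJ)/def2-SVP in the gas phase. The step ends with a reaction energy that comes to -26.0 kcal/mol between the minima at the two ends of the path, in electronic energy at PBE0-D3(BJ)/def2-SVP//B3LYP-D3(BJ)/def2-SVP in the gas phase.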